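Student: Take the step `C[C:8](=[S:9])[O:7][c:3]1ccc(-c2c(F)c(F)c(F)c(F)c2F)cc1>>C[C:8]([S:9][c:3]1ccc(-c2c(F)c(F)c(F)c(F)c2F)cc1)=[O:7]`. What has to happen to its bonds, and what does the transition state look like?

Tutor: Begin with the bonds at C3: C3-S9 forms and C3-O7 breaks. C3 is a ring carbon of the aryl group, and the ring position para to C3 carries a pentafluorophenyl group. The other reacting carbon, C8, carries a methyl group and is joined to both O7 and S9 on each side of the drawing. In the reactant, O7 is singly bonded to C8 and S9 doubly. In the product, O7-C8 rises to a double bond and C8-S9 drops to a single bond. The step drawn here, read from left to right, is a 1,3 shift of an aryl group from oxygen to sulfur in O-aryl thiono compounds.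

So C3 has to leave O7 for S9, and that raises several questions. How long are the two bonds at C3 at the transition state? How far has each one changed there? Where does the saddle point lie between reactant and product? What happens to the charge on O7 and S9? And how high is the climb?

The two end structures have C3-O7 at 1.39 Å at the reactant end of the path and C3-S9 at 1.78 Å at the product end of the path. Between them, the optimised saddle structure has 2.27 Å for C3-S9 and 1.85 Å for C3-O7 at the transition state. This structure has a single imaginary frequency of 576i cm-1.

For how far each bond has come, by bond order is meant the Wiberg bond order in the IAO basis, by charge the IAO charge, at B3LYP-D3(BJ)/def2-SVP. At the saddle point the calculation finds C3-S9 with a bond order of 0.55 at the transition state and C3-O7 with a bond order of 0.45. Around C8 it has O7-C8 with a bond order of 1.49 and C8-S9 with a bond order of 1.38. C3-S9 stands at 53% of its change in bond order, and C3-O7 stands at 54% of its change in bond order. The two forming and breaking bonds have made 53% of their change in bond order on average, with a synchronicity of 1.00 at the transition state. The saddle point is central, and along the path the bonds change in one stage.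

Now the charges. For sulfur, the calculation sets -0.14 e on S9 at the reactant end of the path beside -0.02 e on S9 at the transition state. For oxygen, the same pair of points has -0.28 e on O7 at the reactant end of the path and -0.34 e on O7 at the transition state.

That leaves the height of the climb and the place where the step ends. Here, energies are given in electronic energy at PBE0-D3(BJ)/def2-TZVP//B3LYP-D3(BJ)/def2-SVP in the gas phase and a barrier is counted from the minimum at the reactant end of the path, unless something else is named. The step has a barrier that comes to 39.5 kcal/mol above the minimum at the reactant end of the path, in electronic energy at PBE0-D3(BJ)/def2-TZVP//B3LYP-D3(BJ)/def2-SVP in the gas phase. It ends with a reaction energy that comes to -13.2 kcal/mol between the minima at the two ends of the path, in electronic energy at PBE0-D3(BJ)/def2-TZVP//B3LYP-D3(BJ)/def2-SVP in the gas phase.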